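Start with what sits on the reacting atoms. The first partner, `C[N-:5][N+:3]#[C:4]C(F)(F)F`, is a chain of three reacting atoms: C4 carries the trifluoromethyl group, N3 is the middle atom with the formal positive charge, and N5 carries a methyl group and the formal negative charge. The second partner, `COC[CH:2]=[CH2:9]`, is a terminal alkene. C2 bears the methoxymethyl group and one hydrogen, while C9 is the plain methylene end.

The product is `COC[C@@H:2]1[C:4](C(F)(F)F)=[N:3][N:5](C)[CH2:9]1`, a five-membered ring. Reading it against the starting materials, C4-C2 forms and N5-C9 forms. The substituted alkene carbon is therefore joined to the carbon that holds the trifluoromethyl group, and the methylene end is joined to the nitrogen that holds the methyl group. C2-C9 drops to a single bond, and C4-N3, drawn triple in the starting material, is a double bond in the ring. C2 becomes a stereocentre. At the transition state the reacting atoms form a ring of five atoms.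

That leaves the things a drawing does not tell. Where on the way from the partners to the ring does the top of the hill lie? How high is it? How long are the two new bonds at points along the way, and how much bonding do they already hold there?

Two conventions come ahead of any number. On the bonding side, by bond order is meant the Wiberg bond order in the IAO basis, by charge the IAO charge. On the energy side, the level is B3LYP-D3(BJ)/def2-SVP in the gas phase and the energies are given in electronic energy, unless something else is named; a barrier is counted from the complex of the two partners.

Now walk the path from the reactant end. The thing to look at is the pair of gaps across which the partners must join, C4 to C2 and N5 to C9. In the calculation, at 25% of the stretch of the path in which the bonds change the electronic energy at B3LYP-D3(BJ)/def2-SVP in the gas phase is 6.3 kcal/mol above the complex of the two partners, with C4-C2 at 2.52 Å (bond order 0.13), N5-C9 at 2.57 Å (0.12).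

Next comes the question of the summit. According to the computed path, the transition state comes at 38% of the stretch of the path in which the bonds change, and judged by how far the bond changes have come, the transition state is early. The height of that summit comes out as a barrier of 7.1 kcal/mol in electronic energy above the complex of the two partners at B3LYP-D3(BJ)/def2-SVP in the gas phase. Energies taken on the same geometries with the second method give a barrier of 10.3 kcal/mol in electronic energy above the complex of the two partners at ωB97M-V/def2-TZVP//B3LYP-D3(BJ)/def2-SVP in the gas phase.

Is there any stop on the way, some intermediate with one bond made and the other still open? On this point the path runs in one stage.

What remains is the product end, where the ring is drawn closed. The same two distances are the ones to read, along with the energy of the closing ring, and at 99% of the stretch of the path in which the bonds change the electronic energy at B3LYP-D3(BJ)/def2-SVP in the gas phase is 43.7 kcal/mol below the complex of the two partners, with C4-C2 at 1.62 Å (bond order 0.94), N5-C9 at 1.64 Å (0.90).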